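The drawing `[n:6]1[n:7](-[c:4]2[c:9]([F:5])ccc[cH:2]2)[c:1]2[O:8]S(=O)(=O)CCc2c1CCl`, case A, opens at a chloromethyl group on a pyrazole carbon. That carbon is bonded to N6, N6 is bonded to N7, and N7 carries a fluorophenyl ring through N7-C4. C1 completes the five-membered ring and shares an edge with a six-membered ring that runs from O8 through a sulfonyl sulfur and two methylene groups back to the pyrazole. The drawing `c1cc(Cn2[n:13][c:12]([c:11]3[CH2:18]CCCc3c2=O)-[c:16]2[c:17](nc(F)c[cH:10]2)[F:14])ccc1Cl`, case B, opens at a chlorobenzyl group on a ring nitrogen of a six-membered ring that also holds a carbonyl group. That nitrogen is bonded to N13, N13 is bonded to C12, and C12 carries a difluoropyridine ring through C12-C16. C11 is bonded to C12 and belongs to a fused ring of six carbons, and the ring carbon attached to C11 bears H18. Each shows a rotation about the bond linking two aromatic rings, by way of the flat form. Both axes join a ring with two adjacent nitrogens to a fluorine-bearing six-membered ring. The neural network potential OrbMol v2 gave both energies and geometries. Around N7-C4 of case A, N6 is bare, C1 belongs to a fused ring, C2 bears a hydrogen and C9 bears a fluorine. Around C12-C16 of case B, C11 belongs to a fused ring, N13 is bare, C17 bears a fluorine and C10 bears a hydrogen. This pattern of neighbours is shared by the two drawings. The axis atoms on the fused side are N7, a ring nitrogen of a five-membered ring, and C12, a ring carbon of a six-membered ring. The outward atom on the fused side of case A is O8, a ring oxygen bonded to the sulfonyl sulfur, whereas in case B it is the ring carbon bearing H18. The molecules differ in more than the groups next to the axis. In the flat form of case A C1 lines up with C2, and N6 with C9. At the transition state the twist of one ring against the other of case A comes to 1°; it is about 60° at the start and about 55° at the end. At the transition state the torsion angle C1-N7-C4-C9 of case A comes to -179°. Where C1 of case A passes C2, O8···H2 closes to 2.12 Å at the transition state. Where N6 of case A passes C9, the nearest approach is N6···F5 at 2.59 Å. The angle C1-N7-C4 of case A is 128° at the start, 130° at the saddle point and 128° at the end. N7-C4 of case A is 1.42 Å at all three points. The scale is gas-phase electronic energy, from the starting form. The turn meets a 5.2 kcal/mol barrier for case A. Each barrier comes from one starting conformer only. The end minus the start of case A comes to 0.7 kcal/mol, and the two count as level. The potential stands in for ωB97M-V with def2-TZVPD. In the pyridine ring of the second drawing, the ring nitrogen is bonded to C17, and a further fluorine-bearing carbon lies on the path from that nitrogen to C10. At the transition state C11 of case B faces C10 and N13 faces C17. At the start the twist about C12-C16 of case B is about 60°, at the saddle point 7°, at the end about 75°. At the transition state the dihedral angle C11-C12-C16-C17 of case B comes to 172°. Where C11 of case B passes C10, the nearest approach is H18···H10 at 1.87 Å. At the transition state, where N13 of case B meets C17, N13···F14 is down to 2.52 Å. At the start C12-C16 of case B is 1.49 Å, at the saddle point 1.50 Å, at the end 1.49 Å. The angle C12-C16-C10 of case B moves from 122° through 125° at the saddle to 123°. The same motion carries a 10.6 kcal/mol barrier for case B and 9.4 kcal/mol for the reverse step of case B. One transition state was found for each molecule, and others may exist. The step of case B ends 1.2 kcal/mol above its start. From case A to case B the barrier goes up by 5.4 kcal/mol.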